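`[F:3][C:5][F:9].CC[C:1]#[C:2]c1ccc(C#N)cc1>>CC[C:1]1=[C:2](c2ccc(C#N)cc2)[C:5]1([F:3])[F:9]`

`F[C:5][F:3].CC[C:1]#[C:2]C1OCCO1>>CC[C:1]1=[C:2](C2OCCO2)[C:5]1(F)[F:3]`

One class holds both reactions shown: taken from left to right as drawn, either one is an addition of a singlet carbene to an alkyne (a cyclopropene forms).

Both reactions share one left-hand molecule, difluorocarbene, whose carbon C5 carries two fluorine atoms, and in both the second left-hand molecule is an alkyne with an ethyl group on C1. The right-hand side of each reaction is a single molecule, a cyclopropene with a three-membered ring of C1, C2 and C5. That ring contains the two bonds that the right-hand side has and the left-hand side has not: C5-C1 and C5-C2. The drawing shows no bond gone, and C1-C2, a triple bond on the left-hand side, is a double bond on the right-hand side.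

The one group that is changed stands on C2, an atom whose bonds change, on the alkyne on the left-hand side and on the cyclopropene ring on the right-hand side. In the 4-cyanophenyl member that group is a benzene ring. One of its ring carbons is bonded to C2, and the cyano group stands further off, on the ring carbon opposite. In the 1,3-dioxolan-2-yl member the group is a five-membered ring of three carbon atoms and two oxygen atoms. Its carbon between the two oxygen atoms is the atom bonded to C2.

One definition serves both members: right-hand side less left-hand side, taken between the separate, relaxed molecules of the two sides; gas phase and electronic energy are common to the four reaction energies; at neither level is a structure relaxed again: reactants and products stand as optimised at B3LYP-D3(BJ)/def2-SVP; which member has the lower, that is the more negative, reaction energy is said only for differences above 1.0 kcal/mol.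

At M06-2X/def2-TZVP, -53.5 kcal/mol is computed as the reaction energy of the 4-cyanophenyl member, -55.6 kcal/mol as that of the 1,3-dioxolan-2-yl member; the two differ by 2.1 kcal/mol, with the 1,3-dioxolan-2-yl member the lower.

The 4-cyanophenyl member's reaction energy at ωB97M-V/def2-TZVP amounts to -50.8 kcal/mol, the 1,3-dioxolan-2-yl member's to -52.6 kcal/mol; the 1,3-dioxolan-2-yl member's reaction energy is the lower of the two, by 1.8 kcal/mol.

Run the 1,3-dioxolan-2-yl member's reaction forwards and the 4-cyanophenyl member's backwards, on paper: the energy of that exchange is the 1,3-dioxolan-2-yl member's reaction energy less the 4-cyanophenyl member's.

On going from M06-2X/def2-TZVP to ωB97M-V/def2-TZVP the reaction energy of the 4-cyanophenyl member shifts by +2.7 kcal/mol, the one of the 1,3-dioxolan-2-yl member by +3.0 kcal/mol: the difference goes from -2.1 kcal/mol to -1.8 kcal/mol, a change of 0.3 kcal/mol.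

Within the class (177 counted pairs from 135 reactions), by size, reaction energies shift by 2.7 kcal/mol in the median and differences change by 0.1 kcal/mol; eight in ten differences change by no more than 0.3 kcal/mol; for the 66 pairs that can be ranked at M06-2X/def2-TZVP, the ranking at ωB97M-V/def2-TZVP is the same in 60, reversed in none and too close to call in 6; this pair is part of that count.

In the case of one more pair from this class, the difference at M06-2X/def2-TZVP serves as the estimate at ωB97M-V/def2-TZVP, to within 0.3 kcal/mol eight times out of ten; the ranking is kept in 60 of 66 ranked pairs; for a single reaction energy the median shift is 2.7 kcal/mol, two times the difference's 0.1 kcal/mol or more; what is measured is the change of level, not the error of either level.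

Carried over unchanged, this pair's difference would be off by 0.3 kcal/mol, within the 0.3 kcal/mol allowed; at M06-2X/def2-TZVP as at ωB97M-V/def2-TZVP, the lower reaction energy belongs to the 1,3-dioxolan-2-yl member.

How often such an estimate holds was counted on some computed cases of the class; for further cases it may hold less often.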